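The forecaster had before it the two drawn molecules, the bonds that change, and the conditions for which a barrier was asked; it had no geometry, no energy and no charge from any calculation. The step itself reads `COC(=O)[C:6](C#N)=[N+:7]=[N-:5].FC(F)(F)[C:8]#[CH:4]>>COC(=O)[C@@:6]1(C#N)[N:7]=[N:5][CH:4]=[C:8]1C(F)(F)F`. For naming, partner A is `COC(=O)[C:6](C#N)=[N+:7]=[N-:5]`, which bears N5, C6 and N7, and partner B is `[CH:4]#[C:8]C(F)(F)F`, which bears C4 and C8. In the drawing, C6 bears an ester group and a cyano group and is joined through N7 to the terminal N5. C8 bears a trifluoromethyl group and C4 a hydrogen atom. C6-C8 forms and N5-C4 forms, so that a ring of five atoms closes, and the product is `COC(=O)[C@@]1(C#N)N=NC=C1C(F)(F)F`.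

The forecaster reasoned that the ester and cyano groups leave the diazo unit poor in electrons and its carbon end only weakly nucleophilic. It thought that the trifluoromethyl group makes the alkyne poor in electrons as well. Two such partners would lack a strong match of donor and acceptor, so the forecaster expected a barrier above that of an unsubstituted pair. On the geometry, the forecaster argued that the carbon-carbon contact involves the softer orbital lobes and should therefore be the shorter of the two. The nitrogen-carbon contact was expected to be the longer one. The forecaster judged the ring closure to be strongly exothermic and expected both new bonds to be still long at the saddle point, so the transition state should be early.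

The optimised saddle point, in which the reacting atoms make a ring of five atoms and the ester carbonyl group lies s-cis to the reacting C6-N7 double bond, carries a single imaginary frequency of 445i cm-1. Its carbon-carbon contact appears as C6-C8 at 2.27 Å at the transition state, and the forecast of 2.25 Å for C6-C8 was 0.02 Å too short, which counts as a hit. The other contact is found with N5-C4 at 2.15 Å; here the forecast of 2.45 Å for N5-C4 was 0.30 Å too long. For reference, the ring once closed has C6-C8 at 1.50 Å at the product end of the path and N5-C4 at 1.43 Å. In the imaginary mode, C6-C8 makes up 50% of the stretching of the two forming bonds in the imaginary mode.

Lengths alone leave open how much bonding is present, and for that a convention is needed: the charges are IAO charges and the bond orders are of Wiberg's kind, in the IAO basis, at B3LYP-D3(BJ)/def2-SVP. On that footing, the bond order of C6-C8 at the transition state, 0.28, and that of N5-C4, 0.33, are about the same. Within the two partners the calculation finds a C8-C4 bond order of 2.50 at the transition state and an N7-N5 bond order of 2.33. As to the course of the path, the path has a single stage, and along the path N5-C4 and C6-C8 change together. Counted against the product, on average the two forming bonds stand at 29% of their change in bond order at the transition state. Regarding the position of the saddle point, the blind forecast that the transition state would be early holds: the saddle point is early.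

The orbital energies bear on the question of which partner gives and which takes: the gap from the HOMO of partner A to the LUMO of partner B at B3LYP-D3(BJ)/def2-SVP, 7.1 eV, is larger than the gap from the HOMO of partner B to the LUMO of partner A at B3LYP-D3(BJ)/def2-SVP, 6.0 eV.

The energies come next, and their convention is stated once: the level is ωB97M-V/def2-TZVP//B3LYP-D3(BJ)/def2-SVP in the gas phase and the energies are given in electronic energy, unless something else is named; a barrier is counted from the separated molecules. Splitting the climb into its parts at the level of the geometry, the 21.0 kcal/mol of electronic energy to distort partner A, the 11.8 kcal/mol of electronic energy to distort partner B and the electronic interaction energy of -19.1 kcal/mol between them add up to the barrier of 13.7 kcal/mol in electronic energy above the separated molecules at B3LYP-D3(BJ)/def2-SVP in the gas phase. As to the surroundings of the molecules, going from the gas phase to the SMD (solvation model based on density) continuum model of acetonitrile at B3LYP-D3(BJ)/def2-SVP, in electronic energy, raises the barrier, counted from the separated molecules, by 1.4 kcal/mol. The step as a whole has a reaction energy in electronic energy between the separate, relaxed molecules of the two sides at ωB97M-V/def2-TZVP//B3LYP-D3(BJ)/def2-SVP in the gas phase that comes to -43.3 kcal/mol. The choice of functional and basis set matters for the height of the saddle point: keeping the structures of the saddle point and of the minima on both sides as B3LYP-D3(BJ)/def2-SVP gave them, the barrier in electronic energy above the separated molecules in the gas phase is 13.7 kcal/mol at B3LYP-D3(BJ)/def2-SVP, 12.0 kcal/mol at B3LYP-D3(BJ)/6-31G(d), 20.6 kcal/mol at ωB97X-D/6-311+G(d,p), 17.9 kcal/mol at ωB97X-D/def2-SVP and 19.6 kcal/mol at ωB97M-V/def2-TZVP. Set against the final value of that series, the blind forecast of 18.5 kcal/mol for the barrier in electronic energy above the separated molecules at ωB97M-V/def2-TZVP//B3LYP-D3(BJ)/def2-SVP in the gas phase was 1.1 kcal/mol too low, which counts as a hit.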